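Two molecules meet here. One is `C/[N+:6]([CH2-:7])=[CH:2]/[C:8](C)=O`: C2 carries an acetyl group and a hydrogen, and it is doubly bonded to N6. N6 also carries a methyl group and C7, a methylene end with a formal negative charge, while N6 itself bears the formal positive charge. The other molecule is `FC(F)[C:3]#[CH:4]`, a terminal alkyne: C3 bears the difluoromethyl group and C4 bears only a hydrogen. The atoms that must react are therefore C2 and C7, the two ends of a chain running through N6, and the two alkyne carbons.

Which carbon meets which? Each end of the chain must bond to one alkyne carbon, and there are two ways to pair them. On the path named substituted carbon at substituted carbon, C2-C3 and C7-C4 form: `C/[N+:6]([CH2-:7])=[CH:2]/[C:8](C)=O.FC(F)[C:3]#[CH:4]>>C[N:6]1[CH2:7][CH:4]=[C:3](C(F)F)[C@H:2]1[C:8](C)=O`. On the path named substituted carbon at unsubstituted carbon, C2-C4 and C7-C3 form: `C/[N+:6]([CH2-:7])=[CH:2]/[C:8](C)=O.FC(F)[C:3]#[CH:4]>>C[N:6]1[CH2:7][C:3](C(F)F)=[CH:4][C@H:2]1[C:8](C)=O`. Each product is a five-membered ring that holds the nitrogen, and the two alkyne carbons stay joined by a double bond in both, while C2-N6 drops to a single bond. In `CC(=O)[C@@H]1C(C(F)F)=CCN1C` the acetyl and difluoromethyl groups sit on neighbouring ring carbons. In `CC(=O)[C@@H]1C=C(C(F)F)CN1C` a ring carbon bearing only a hydrogen lies between them.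

Which pairing should the structures point to? The forecaster reasoned that the acetyl group would pull negative charge away from C2. It reasoned that C7 would then be the more nucleophilic end of the chain. The forecaster argued that a bond to C4 would leave developing negative character on C3 beside the difluoromethyl group. The forecaster thought that induction from that group would stabilise this charge. Both effects should pair C7 with C4 and C2 with C3. The forecaster expected that the substituted carbon at substituted carbon path would have the lower barrier.

Unless something else is named, an energy here is an electronic energy at ωB97M-V/def2-TZVP on geometries from B3LYP-D3(BJ)/def2-SVP in the gas phase and a barrier is counted from the separated molecules. On the barriers themselves: the blind forecast that the substituted carbon at substituted carbon path would have the lower barrier does not hold: the barrier in electronic energy above the separated molecules at ωB97M-V/def2-TZVP//B3LYP-D3(BJ)/def2-SVP in the gas phase on the substituted carbon at substituted carbon path, 1.3 kcal/mol, and that on the substituted carbon at unsubstituted carbon path, 1.6 kcal/mol, are about the same.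

How far have the bonds come when each path reaches its transition state? Both transition states have the s-cis shape, with the oxygen of the acetyl group on the same side of its bond to C2 as the double bond C2-N6. Bond orders are Wiberg bond orders in the IAO basis, at B3LYP-D3(BJ)/def2-SVP. Take the path that forms C2-C3 and C7-C4. C2-C3 has made 16% of its change in bond order at the transition state of the substituted carbon at substituted carbon path. On the partner bond, C7-C4 has made 24% of its change in bond order.

The rival path forms C2-C4 and C7-C3 in the same step. Here C2-C4 has made 19% of its change in bond order at the transition state of the substituted carbon at unsubstituted carbon path. On its partner bond, C7-C3 has made 23% of its change in bond order. Read as a pair, C7-C3 and C2-C4 are about equally far along at the transition state of the substituted carbon at unsubstituted carbon path.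

What comes of setting the two barriers against each other? The barrier in electronic energy above the separated molecules at ωB97M-V/def2-TZVP//B3LYP-D3(BJ)/def2-SVP in the gas phase of the substituted carbon at unsubstituted carbon path and that of the substituted carbon at substituted carbon path lie 0.3 kcal/mol apart, which counts as about the same. On the fork itself, the substituted carbon at substituted carbon path and the substituted carbon at unsubstituted carbon path lie too close to name a winner.

Where on the path do these saddle points lie? The transition state is early in both paths. On the share of bond change reached there, the mean share of their change in bond order that the two forming bonds have made at the transition state of the substituted carbon at substituted carbon path, 20%, and that at the transition state of the substituted carbon at unsubstituted carbon path, 21%, are about the same. The balance between the two new bonds is a separate question: the synchronicity at the transition state of the substituted carbon at unsubstituted carbon path, 0.91, is larger than that at the transition state of the substituted carbon at substituted carbon path, 0.80.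

How do the two products compare with the separated molecules? The reaction energy in electronic energy between the separate, relaxed molecules of the two sides at ωB97M-V/def2-TZVP//B3LYP-D3(BJ)/def2-SVP in the gas phase on the substituted carbon at substituted carbon path, -76.4 kcal/mol, and that on the substituted carbon at unsubstituted carbon path, -76.9 kcal/mol, are about the same.

The geometry calculations carry barriers of their own. The C2-C3 path has a barrier on the substituted carbon at substituted carbon path of -2.7 kcal/mol in electronic energy above the separated molecules at B3LYP-D3(BJ)/def2-SVP in the gas phase. The C2-C4 path has a barrier on the substituted carbon at unsubstituted carbon path of -1.7 kcal/mol in electronic energy above the separated molecules at B3LYP-D3(BJ)/def2-SVP in the gas phase.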